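`CC[S@@:7](=O)[O:1][CH2:6][C:2]#[C:3]c1ccccc1OC`

Five atoms, S7, O1, C6, C2 and C3, make up the ring in which the bonds change at the transition state of `CC[S@@:7](=O)[O:1][CH2:6][C:2]#[C:3]c1ccccc1OC>>CC[S:7](=O)(=[O:1])[C:3](c1ccccc1OC)=[C:2]=[CH2:6]`. As drawn, from left to right, this step is a [2,3] rearrangement of a propargyl sulfinate to an allenyl sulfone. On the left, S7 carries an ethyl group and a doubly bonded oxygen, and its second oxygen, O1, links it to the methylene carbon C6. C6 is joined to the alkyne carbon C2, and the other alkyne carbon, C3, bears the methoxyphenyl ring. On the right, S7 is bonded to C3 and holds both oxygens by double bonds, while C6 is a terminal methylene carbon doubly bonded to C2. C3-S7 forms and C6-O1 breaks in the same step. C2-C6 and O1-S7 each rise to a double bond, and C3-C2 goes from the triple bond of the left side to the double bond of the right.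

How high is the barrier of this step, and what exactly does that number count? How far does it move with the kind of energy, with the level of theory and with the medium? The level is ωB97M-V/def2-TZVP//B3LYP-D3(BJ)/def2-SVP in the gas phase, the energies are given in electronic energy and a barrier is counted from the reactant at its lowest located minimum, unless something else is named. For this saddle point the calculation gives a 32.9 kcal/mol barrier above the reactant at its lowest located minimum, in electronic energy at ωB97M-V/def2-TZVP//B3LYP-D3(BJ)/def2-SVP in the gas phase.

Zero-point energy, the first term beyond the bare electronic energy, is the vibrational energy that a molecule retains even in its lowest state. With this term, the step has a 31.6 kcal/mol barrier above the reactant at its lowest located minimum, in electronic energy with zero-point energy at ωB97M-V/def2-TZVP//B3LYP-D3(BJ)/def2-SVP in the gas phase. The next kind of energy brings a 31.3 kcal/mol barrier above the reactant at its lowest located minimum, in enthalpy at ωB97M-V/def2-TZVP//B3LYP-D3(BJ)/def2-SVP in the gas phase. Then comes a 33.8 kcal/mol barrier above the reactant at its lowest located minimum, in free energy (harmonic, 1 atm) at ωB97M-V/def2-TZVP//B3LYP-D3(BJ)/def2-SVP in the gas phase. The treatment of the low modes and the change of standard state bring a 32.7 kcal/mol barrier above the reactant at its lowest located minimum, in free energy (low modes after Grimme, 1 M) at ωB97M-V/def2-TZVP//B3LYP-D3(BJ)/def2-SVP in the gas phase.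

What do other levels give for the same structures? On the geometries optimised at B3LYP-D3(BJ)/def2-SVP, the saddle point's and those of the minima on both sides, the barrier in electronic energy above the reactant at its lowest located minimum in the gas phase comes to 33.7 kcal/mol at B3LYP-D3(BJ)/def2-SVP, 27.6 kcal/mol at B3LYP-D3(BJ)/def2-TZVP, 28.5 kcal/mol at PBE0-D3(BJ)/def2-TZVP, 33.5 kcal/mol at ωB97X-D/def2-TZVP and 32.9 kcal/mol at ωB97M-V/def2-TZVP. Three shifts belong here. Going from B3LYP-D3(BJ)/def2-SVP to B3LYP-D3(BJ)/def2-TZVP//B3LYP-D3(BJ)/def2-SVP, in electronic energy in the gas phase, lowers the barrier, counted from the reactant at its lowest located minimum, by 6.1 kcal/mol. Going from B3LYP-D3(BJ)/def2-SVP to PBE0-D3(BJ)/def2-TZVP//B3LYP-D3(BJ)/def2-SVP, in electronic energy in the gas phase, lowers the barrier, counted from the reactant at its lowest located minimum, by 5.2 kcal/mol. Going from B3LYP-D3(BJ)/def2-SVP to ωB97X-D/def2-TZVP//B3LYP-D3(BJ)/def2-SVP, in electronic energy in the gas phase, moves the barrier, counted from the reactant at its lowest located minimum, by 0.2 kcal/mol: the two values count as about the same.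

What happens to the barrier in a continuum of solvent? For one solvent, the barrier, counted from the reactant at its lowest located minimum, falls by 1.9 kcal/mol on the way from the gas phase into a conductor-like polarizable continuum model of acetonitrile, at B3LYP-D3(BJ)/def2-SVP, in electronic energy. For the other, the barrier, counted from the reactant at its lowest located minimum, moves by 1.0 kcal/mol on the way from the gas phase into a conductor-like polarizable continuum model of toluene, at B3LYP-D3(BJ)/def2-SVP, in electronic energy: the two values count as about the same.

Where does the step lead? The path has a reaction energy that comes to -0.2 kcal/mol between the minima at the two ends of the path, in electronic energy at B3LYP-D3(BJ)/def2-SVP in the gas phase. The path also has a reaction energy that comes to -12.6 kcal/mol between the minima at the two ends of the path, in electronic energy at ωB97M-V/def2-TZVP//B3LYP-D3(BJ)/def2-SVP in the gas phase.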